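`FC(F)[CH2:4][OH:5].COC[CH:3]=[O:7]>>FC(F)[CH:4]=[O:5].COC[CH2:3][OH:7]`

`c1coc([CH2:4][OH:5])n1.COC[CH:3]=[O:7]>>c1coc([CH:4]=[O:5])n1.COC[CH2:3][OH:7]`

The two reactions shown share their class: either one, taken from left to right as drawn, is an uncatalysed transfer of two hydrogens from an alcohol to a carbonyl group.

Both members share one partner on the left-hand side: an aldehyde with C3 as its carbonyl carbon, O7 as its carbonyl oxygen, and a methoxy group on the carbon next to C3. On the right-hand side that partner stands as a primary alcohol, the same one in both members. The other molecule on the left-hand side is also a primary alcohol: its carbon C4 carries H4, and its oxygen O5 carries H5. On the right-hand side this molecule is an aldehyde. In both members two bonds form, H4-C3 and H5-O7, and two break, H4-C4 and O5-H5. C4-O5 rises to a double bond, and C3-O7 drops to a single bond. The one group that is changed sits on C4, an atom whose bonds change, on each side of the reaction. In the difluoromethyl member it is a difluoromethyl group, whose carbon is bonded to C4 and bears two fluorines. In the oxazol-2-yl member it is an oxazol-2-yl group, a five-membered ring bonded to C4 through the ring carbon between its oxygen and its nitrogen.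

The structures of reactants and products were optimised once, at B3LYP-D3(BJ)/def2-SVP, and both levels use them; what is compared throughout is the electronic reaction energy in the gas phase; two reaction energies within 1.0 kcal/mol of each other are too close to call; otherwise the more negative one is named as the lower; one definition serves both members: right-hand side less left-hand side, taken between the separate, relaxed molecules of the two sides.

At B3LYP-D3(BJ)/def2-SVP the reaction energy of the difluoromethyl member is 4.4 kcal/mol and that of the oxazol-2-yl member -3.0 kcal/mol; the oxazol-2-yl member's reaction energy is the lower of the two, by 7.4 kcal/mol.

The reaction energies at ωB97M-V/def2-TZVP are 4.0 kcal/mol (the difluoromethyl member) and -1.1 kcal/mol (the oxazol-2-yl member), so that the oxazol-2-yl member lies 5.1 kcal/mol lower.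

On paper, the oxazol-2-yl member's reaction forwards and the difluoromethyl member's backwards add up to an exchange, whose energy is the oxazol-2-yl member's reaction energy less the difluoromethyl member's.

On going from B3LYP-D3(BJ)/def2-SVP to ωB97M-V/def2-TZVP the reaction energy of the difluoromethyl member shifts by -0.4 kcal/mol, the one of the oxazol-2-yl member by +1.9 kcal/mol; that takes the difference from -7.4 kcal/mol to -5.1 kcal/mol: a change of 2.3 kcal/mol.

From 225 reactions of this class 249 pairs were formed and counted: a pair's difference changes by a median of 0.5 kcal/mol, against 0.6 kcal/mol for a reaction energy alone, both as sizes; in eight pairs out of ten the change is 1.2 kcal/mol or less; of 157 pairs with a lower member at B3LYP-D3(BJ)/def2-SVP, that member is still the lower at ωB97M-V/def2-TZVP in 139, the other one in none, and the call is too close in 18; this pair was itself counted.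

If the pair is a new one of this class, the difference at B3LYP-D3(BJ)/def2-SVP is kept as the estimate at ωB97M-V/def2-TZVP, with 1.2 kcal/mol either way covering eight cases out of ten; the lower member stays the lower in 139 of 157 pairs that can be ranked; single reaction energies are shifted more, but less than twice as much: 0.6 kcal/mol against 0.5 kcal/mol in the median; the 1.2 kcal/mol reflects how the differences scatter, not how accurate either level is.

Carried over unchanged, this pair's difference would be off by 2.3 kcal/mol, outside the 1.2 kcal/mol allowed; at B3LYP-D3(BJ)/def2-SVP as at ωB97M-V/def2-TZVP, the lower reaction energy belongs to the oxazol-2-yl member.

How often such an estimate holds was counted on some computed cases of the class; for further cases it may hold less often.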